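`COC/[CH:9]=[S+:8]/[O-:1].C[C:5]#[C:3]c1ccoc1`

Five atoms, one ring: C9, S8, O1, C3 and C5. That ring is what I watch. The step as drawn is `COC/[CH:9]=[S+:8]/[O-:1].C[C:5]#[C:3]c1ccoc1>>COC[C@H:9]1[S:8][O:1][C:3](c2ccoc2)=[C:5]1C`. As drawn, from left to right, this step is a 1,3-dipolar cycloaddition of a sulfine (a thiocarbonyl oxide) to an alkyne.

Now I read the structures. In the left partner, `COC/[CH:9]=[S+:8]/[O-:1]`, S8 stands between C9 and O1. S8 carries the formal positive charge and O1 the formal negative one. C9 bears one hydrogen and the methoxymethyl group. In the right partner, `C[C:5]#[C:3]c1ccoc1`, C3 and C5 are the two alkyne carbons. C3 bears the furan ring. C5 bears a methyl group. No atom leaves. In the product, `COC[C@H:9]1[S:8][O:1][C:3](c2ccoc2)=[C:5]1C`, the ring of five is closed: C9 to S8, S8 to O1, O1 to C3, C3 to C5, C5 to C9.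

Now the bookkeeping. Two bonds form, and both close the same ring. C9-C5 joins the carbon end of the sulfine to the alkyne carbon with the methyl group. O1-C3 joins the oxygen end of the sulfine to the alkyne carbon with the furan ring. C9-S8 drops to a single bond. C5-C3 is drawn triple on the left and double on the right. In the product, C3 and C5 are the two ends of the ring's double bond.

I fix the terms now. Energies are given in electronic energy at B3LYP-D3(BJ)/def2-SVP in the gas phase, unless something else is named, and a barrier is counted from the complex of the two partners. Bond orders are Wiberg bond orders in the IAO basis.

I walk the path from the reactant end. I look at C9 with C5, and at O1 with C3. 3% into the stretch of the path in which the bonds change, the electronic energy at B3LYP-D3(BJ)/def2-SVP in the gas phase stands at 13.2 kcal/mol above the complex of the two partners; C9-C5 is 2.62 Å long (bond order 0.07), O1-C3 is 2.64 Å long (0.05).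

Now the top of the climb. Where does the transition state lie? The transition state comes at 37% of the stretch of the path in which the bonds change, and judged by how far the bond changes have come, the transition state is early.

How high does it stand? The climb comes out as a barrier of 20.9 kcal/mol in electronic energy above the complex of the two partners at B3LYP-D3(BJ)/def2-SVP in the gas phase. Beside it stands a barrier of 28.6 kcal/mol in electronic energy above the complex of the two partners at ωB97M-V/def2-TZVP//B3LYP-D3(BJ)/def2-SVP in the gas phase.

Do C9-C5 and O1-C3 change together or one after the other? Along the path O1-C3 lags behind C9-C5. I pin that down on the path: C9-C5 reaches half of its change at 44% of the stretch of the path in which the bonds change, and O1-C3 reaches half of its change at 61% of that stretch.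

I go back to the same atoms of the ring, C9 with C5 and O1 with C3. 97% into the stretch of the path in which the bonds change, the electronic energy at B3LYP-D3(BJ)/def2-SVP in the gas phase stands at 30.2 kcal/mol below the complex of the two partners; C9-C5 is 1.57 Å long (bond order 0.97), O1-C3 is 1.48 Å long (0.95). The point at 97% of that stretch is not the path's end: its energy stands 23.0 kcal/mol above the minimum at the product end of the path. The calculation gives a reaction energy in electronic energy between the minima at the two ends of the path at B3LYP-D3(BJ)/def2-SVP in the gas phase that comes to -53.2 kcal/mol. The def2-SVP basis is too small for the bonds of oxidised sulfur. On the same geometries the more reliable ωB97M-V/def2-TZVP gives this step a reaction energy of -44.8 kcal/mol.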